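`C[C@H:5](C1CCC1)[OH:1].C/[CH:7]=[N:4]/C`

C5 of the alcohol `C[C@@H:5]([OH:1])C1CCC1` is a stereocentre and bears four different groups: a methyl group, a cyclobutyl group, the oxygen O1 and the hydrogen H5. O1 carries the hydrogen H1. In the imine `C/[CH:7]=[N:4]/C`, C7 bears a methyl group and one hydrogen, N4 bears a methyl group, and the two methyl groups are drawn trans across the C7-N4 double bond. The reaction as drawn, with these atoms labelled, is `C[C@H:5](C1CCC1)[OH:1].C/[CH:7]=[N:4]/C>>C[C:5](C1CCC1)=[O:1].C[CH2:7][NH:4]C`. The step drawn here, read from left to right, is an uncatalysed transfer of two hydrogens from an alcohol to an imine.

The two hydrogens that change place both start on the alcohol, on neighbouring atoms: H5 on C5 and H1 on O1. The atoms that take them up are the two ends of the imine double bond. H5-C7 forms and H5-C5 breaks, so H5 passes from carbon to carbon. H1-N4 forms and O1-H1 breaks, so H1 passes from oxygen to nitrogen. Two bonds form and two break. Two further bonds stay in place and change their order: C5-O1 rises to a double bond, and C7-N4 drops to a single bond. The cyclobutyl ring and the three methyl groups stand outside these changes: none of their bonds is on the list of those that change.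

The ketone `C[C:5](=[O:1])C1CCC1` is new in its carbon-oxygen double bond; C5 now bears no hydrogen, and the stereocentre of the alcohol is gone. The amine `C[CH2:7][NH:4]C` is new in its two bonds to H5 and H1: C7 now bears two hydrogens and N4 bears one, beside its methyl group and C7.

B3LYP-D3(BJ)/def2-SVP, gas phase, for energies, geometries and harmonic frequencies alike; in this class two molecules meet at the saddle point, and both barriers count from the separated molecules. The energy that vibrations keep at absolute zero, the zero-point energy, differs between starting point and saddle point: that difference is added. The barrier goes from 18.5 kcal/mol in electronic energy to 16.8 kcal/mol with zero-point energy: by -1.7 kcal/mol. Over 76 counted reactions of the class: a median of -1.3 kcal/mol, -2.0 kcal/mol to -0.7 kcal/mol for four in five. Among these reactions a correction of -1.3 kcal/mol brought the electronic barrier to the one with zero-point energy, within a margin of 0.7 kcal/mol, in at least four cases in five. For this reaction the median correction gives 17.2 kcal/mol, the computed barrier 16.8 kcal/mol: a gap of 0.4 kcal/mol, inside the margin. B3LYP-D3(BJ)/def2-SVP puts this step's electronic barrier too low: on the same geometries ωB97M-V/def2-TZVP gives 28.7 kcal/mol.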